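Two bonds have to be made in `C/[N+:8]([O-:7])=[CH:9]/C1CC1.C/[CH:1]=[CH:6]\C=O>>C[N:8]1[O:7][C@@H:1](C)[C@@H:6](C=O)[C@H:9]1C1CC1`: C9-C6 and O7-C1. I find neither on the left side. Nothing breaks outright. C9-N8 drops to a single bond. C6-C1 drops to a single bond. As drawn, from left to right, this step is a 1,3-dipolar cycloaddition of a nitrone to an alkene.

I go through the partners one at a time. In `C/[N+:8]([O-:7])=[CH:9]/C1CC1`, N8 carries the formal positive charge. It holds a methyl group, O7 and C9. O7 carries the formal negative charge. C9 bears the cyclopropyl group and one hydrogen. So the two reacting ends of this molecule are O7 and C9, with N8 between them. In `C/[CH:1]=[CH:6]\C=O`, C1 and C6 are joined by the double bond. C1 bears a methyl group. C6 bears the formyl group.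

Now I pair the ends. O7 goes to C1. C9 goes to C6. Each new bond joins an atom of one partner to an atom of the other. That closes a ring through O7, C1, C6, C9 and N8. The product `C[C@@H:1]1[O:7][N:8](C)[C@H:9](C2CC2)[C@@H:6]1C=O` holds a five-membered ring. I check the right side: the methyl groups stay on N8 and C1, the formyl group stays on C6, and the cyclopropyl group stays on C9.

Now the path. I need the ground rules for its numbers. Unless the sentence names something else, read every energy as electronic energy at B3LYP-D3(BJ)/def2-SVP in the gas phase and every barrier as measured from the complex of the two partners. Also, the charges are IAO charges and the bond orders are of Wiberg's kind, in the IAO basis.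

I keep my eye on C9-C6 and O7-C1 at each point I take. In the calculation, the point at 24% of the stretch of the path in which the bonds change has an electronic energy at B3LYP-D3(BJ)/def2-SVP in the gas phase of 7.6 kcal/mol above the complex of the two partners, with 2.69 Å for C9-C6 (bond order 0.07), 2.31 Å for O7-C1 (0.14).

Where does the transition state lie? The transition state comes at 57% of the stretch of the path in which the bonds change.

How high is it? The calculation has a barrier that comes to 15.3 kcal/mol above the complex of the two partners, in electronic energy at B3LYP-D3(BJ)/def2-SVP in the gas phase. Beside it stands a barrier that comes to 16.4 kcal/mol above the complex of the two partners, in electronic energy at ωB97M-V/def2-TZVP//B3LYP-D3(BJ)/def2-SVP in the gas phase.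

How far have the bond changes come at that point? Judged by how far the bond changes have come at the transition state, 42% on average (under 40% early, over 60% late), the transition state is central; the per cent of the stretch says where it lies on the way, which is another measure.

I note its shape: exo, and s-trans at the carbonyl group on C6. The path runs in one stage.

Again I read C9-C6 and O7-C1: the point at 99% of the stretch of the path in which the bonds change has an electronic energy at B3LYP-D3(BJ)/def2-SVP in the gas phase of 8.0 kcal/mol below the complex of the two partners, with 1.69 Å for C9-C6 (bond order 0.86), 1.50 Å for O7-C1 (0.89). At 99% of that stretch the path is not yet at its end: the energy there lies 4.9 kcal/mol above the minimum at the product end of the path. The calculation gives a reaction energy of -12.9 kcal/mol between the minima at the two ends of the path, in electronic energy at B3LYP-D3(BJ)/def2-SVP in the gas phase.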